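Start with what the two drawings show. In `Fc1ccc([C:4]#[N+:1][O-:6])cc1` the carbon C4 carries a para-fluorophenyl ring and is triply bonded to N1, which bears the formal positive charge; O6 on the other side of N1 bears the negative one. In `CS[CH:8]=[CH2:3]` the alkene carbon C8 carries a methylthio group, while C3 is a plain methylene end. The product `CS[C@@H:8]1[C:4](c2ccc(F)cc2)=[N:1][O:6][CH2:3]1` is a five-membered heterocycle. To get there, C4-C8 forms and O6-C3 forms, so the sulfur-bearing carbon ends up next to the carbon with the aryl group, and the oxygen ends up on the methylene carbon. The triple bond C4-N1 drops to a double bond, and the alkene bond C8-C3 drops to a single bond. At the transition state the reacting atoms form a ring of five atoms.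

What I want to know as a bench chemist is simple to ask. How high is the climb? And from which starting point is that height counted, given that there are two partners that can meet before they react? How does the answer depend on the method used for the energy, and on the surrounding medium?

A convention comes before any value: energies are given in electronic energy at ωB97M-V/def2-TZVP//B3LYP-D3(BJ)/def2-SVP in the gas phase, unless something else is named, and a barrier is counted from the separated molecules. On those terms the saddle point carries a barrier of 15.1 kcal/mol in electronic energy above the separated molecules at ωB97M-V/def2-TZVP//B3LYP-D3(BJ)/def2-SVP in the gas phase.

Now the starting point of the count. What does the same saddle point look like from the other zero? The calculation finds a barrier of 20.1 kcal/mol in electronic energy above the complex of the two partners at ωB97M-V/def2-TZVP//B3LYP-D3(BJ)/def2-SVP in the gas phase. For the method used to optimise the geometries, counted from the complex of the two partners the barrier in electronic energy at B3LYP-D3(BJ)/def2-SVP in the gas phase is 7.2 kcal/mol higher than counted from the separated molecules. The depth of the complex is no sharp number here: in a double-zeta basis close partners borrow each other's basis functions, and that lowers both the complex and the transition state by a few kcal/mol against the separated molecules.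

Next the method. The structures stay as they are and only the energy is evaluated again: with the saddle point and the minima on both sides kept as optimised at B3LYP-D3(BJ)/def2-SVP, the barrier in electronic energy above the separated molecules in the gas phase comes to 10.9 kcal/mol at B3LYP-D3(BJ)/def2-SVP, 13.7 kcal/mol at B3LYP-D3(BJ)/def2-TZVP, 11.0 kcal/mol at PBE0-D3(BJ)/def2-SVP, 18.0 kcal/mol at ωB97X-D/def2-TZVP and 15.1 kcal/mol at ωB97M-V/def2-TZVP. Taking these one by one against the geometry's own method, going from B3LYP-D3(BJ)/def2-SVP to B3LYP-D3(BJ)/def2-TZVP//B3LYP-D3(BJ)/def2-SVP, in electronic energy in the gas phase, raises the barrier, counted from the separated molecules, by 2.9 kcal/mol. With another functional, going from B3LYP-D3(BJ)/def2-SVP to PBE0-D3(BJ)/def2-SVP//B3LYP-D3(BJ)/def2-SVP, in electronic energy in the gas phase, moves the barrier, counted from the separated molecules, by 0.1 kcal/mol, which counts as about the same. In a third comparison, going from B3LYP-D3(BJ)/def2-SVP to ωB97X-D/def2-TZVP//B3LYP-D3(BJ)/def2-SVP, in electronic energy in the gas phase, raises the barrier, counted from the separated molecules, by 7.1 kcal/mol.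

The medium is what remains. For the first continuum model, going from the gas phase to a conductor-like polarizable continuum model of toluene at B3LYP-D3(BJ)/def2-SVP, in electronic energy, moves the barrier, counted from the separated molecules, by 0.8 kcal/mol, which counts as about the same. For the second one, going from the gas phase to a conductor-like polarizable continuum model of acetonitrile at B3LYP-D3(BJ)/def2-SVP, in electronic energy, raises the barrier, counted from the separated molecules, by 1.4 kcal/mol.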